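`COC(=O)O[CH2:4][C:5](=O)[CH:7]=[N+:3]=[N-:6]`

Start with the drawing. C7 carries one hydrogen and the diazo group, with N3 bound to it and N6 at the end of the chain. Its neighbour C5 is a carbonyl carbon, and C4, on the other side of C5, is a methylene that bears an oxygen of the methyl carbonate group. The whole step is `COC(=O)O[CH2:4][C:5](=O)[CH:7]=[N+:3]=[N-:6]>>COC(=O)O[CH2:4][CH:7]=[C:5]=O.[N:3]#[N:6]`.

The step drawn here, read from left to right, is a Wolff rearrangement.

What has to change? C4-C7 forms, C4-C5 and C7-N3 break, and C5-C7 rises to a double bond. The methylene C4 ends up on C7, and N3 and N6 leave as `N#N`, beside `COC(=O)OCC=C=O`.

The saddle point of this step and the minima on both sides were optimised at B3LYP-D3(BJ)/def2-SVP in gas phase, and every other level here is a single point on those geometries. Two things have to be known. How high does the saddle point stand above the reactant? And how far does that number differ from level to level?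

Barriers are counted from the reactant at its lowest located minimum; unless something else is named they are given in electronic energy, in the gas phase, at B3LYP-D3(BJ)/def2-SVP. The calculation gives the step a barrier of 45.8 kcal/mol in electronic energy above the reactant at its lowest located minimum at B3LYP-D3(BJ)/def2-SVP in the gas phase. Across the whole step it has a -25.0 kcal/mol reaction energy in electronic energy between the separate, relaxed molecules of the two sides at B3LYP-D3(BJ)/def2-SVP in the gas phase.

Is that barrier tied to the basis set? The next level changes the basis set alone. On those geometries the step comes to a barrier of 42.6 kcal/mol in electronic energy above the reactant at its lowest located minimum at B3LYP-D3(BJ)/6-31G(d)//B3LYP-D3(BJ)/def2-SVP in the gas phase. In electronic energy in the gas phase, the change from B3LYP-D3(BJ)/def2-SVP to B3LYP-D3(BJ)/6-31G(d)//B3LYP-D3(BJ)/def2-SVP lowers the barrier, counted from the reactant at its lowest located minimum, by 3.2 kcal/mol. The two sides of the step stand at a -26.2 kcal/mol reaction energy in electronic energy between the separate, relaxed molecules of the two sides at B3LYP-D3(BJ)/6-31G(d)//B3LYP-D3(BJ)/def2-SVP in the gas phase.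

What of a level with another functional and another basis set at once? On the same geometries the result is a barrier of 40.5 kcal/mol in electronic energy above the reactant at its lowest located minimum at M06-2X/6-311+G(d,p)//B3LYP-D3(BJ)/def2-SVP in the gas phase. For the whole step this calculation has a -34.8 kcal/mol reaction energy in electronic energy between the separate, relaxed molecules of the two sides at M06-2X/6-311+G(d,p)//B3LYP-D3(BJ)/def2-SVP in the gas phase. In electronic energy in the gas phase, the change from B3LYP-D3(BJ)/def2-SVP to M06-2X/6-311+G(d,p)//B3LYP-D3(BJ)/def2-SVP lowers the barrier, counted from the reactant at its lowest located minimum, by 5.3 kcal/mol.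

One more level remains to be questioned, again with a functional and a basis set of its own. On those geometries the saddle point is assigned a barrier of 42.2 kcal/mol in electronic energy above the reactant at its lowest located minimum at ωB97X-D/def2-TZVP//B3LYP-D3(BJ)/def2-SVP in the gas phase. The two sides of the step come out at a -32.8 kcal/mol reaction energy in electronic energy between the separate, relaxed molecules of the two sides at ωB97X-D/def2-TZVP//B3LYP-D3(BJ)/def2-SVP in the gas phase. In electronic energy in the gas phase, the change from B3LYP-D3(BJ)/def2-SVP to ωB97X-D/def2-TZVP//B3LYP-D3(BJ)/def2-SVP lowers the barrier, counted from the reactant at its lowest located minimum, by 3.6 kcal/mol.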